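`CCC/[C:9](C)=[S+:2]/[O-:3].c1cncc([C:7]#[CH:4])c1`

The ring in which the bonds change has five atoms: C9, S2 and O3 from one molecule, C7 and C4 from the other. The molecule that brings three of these atoms is `CCC/[C:9](C)=[S+:2]/[O-:3]`, a thiocarbonyl oxide. Its C9 is double-bonded to S2, and S2 carries O3. The drawing puts a positive charge on S2 and a negative charge on O3. C9 holds a methyl group and a propyl group, and as drawn the propyl group stands trans to O3. The molecule that brings the other two atoms is `c1cncc([C:7]#[CH:4])c1`, an ethynylpyridine. A triple bond joins C7 and C4. C4 is the open end of the chain and carries one hydrogen. C7 carries the pyridine ring, attached at a ring carbon one atom removed from the ring nitrogen.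

Two bonds form. C9-C4 is a new bond between the carbon of the sulfur partner and the hydrogen-bearing end of the triple bond. O3-C7 is a new bond between the oxygen and the carbon that carries the pyridine ring. C9-S2 drops to a single bond, and C4-C7 drops to a double bond. The two drawn charges are gone from the product, `CCC[C@@:9]1(C)[S:2][O:3][C:7](c2cccnc2)=[CH:4]1`. Its ring runs S2, O3, C7, C4, C9 and back to S2, with sulfur and oxygen as neighbours. The methyl and propyl groups both end up on C9, which now has four different groups around it and is drawn with one definite configuration. The pyridine ring ends up on C7, at the oxygen end of the ring double bond. The hydrogen stays on C4, the other end of that double bond, next to C9.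

43 reactions that we have computed ourselves make up a card of this reaction's class: each, as drawn, a 1,3-dipolar cycloaddition of a sulfine (a thiocarbonyl oxide) to an alkyne, each with a path that joins its two ends; all of them are computed here along the path that bonds the substituted carbon of the alkyne to the oxygen end of the dipole, and vary in the group trans to the oxygen on the thiocarbonyl S-oxide's methyl-bearing carbon and in the group on the triple bond. A barrier counts from the separated molecules; all energies are electronic, at ωB97M-V/def2-TZVP//B3LYP-D3(BJ)/def2-SVP in the gas phase. The card's median barrier is 21.2 kcal/mol, and eight of ten of its barriers lie between 18.5 kcal/mol and 23.8 kcal/mol. As an estimate for a member left out, the median of the others has a mean absolute error of 1.7 kcal/mol; for 60% of the members it lies within two kcal/mol. The card's estimate for this reaction, made without it, comes to 21.0 kcal/mol. Calculated, the barrier is 24.1 kcal/mol. This barrier lies over the upper end of the span in which eight of ten of the card's barriers lie. The estimate came out 3.1 kcal/mol too low, a miss larger than the card's mean error of 1.7 kcal/mol. At the saddle point, C9-C4: between 2.06 Å and 2.26 Å in eight of ten of the card's reactions, 2.13 Å by the card's estimate, 2.07 Å in the calculation; O3-C7: between 2.08 Å and 2.44 Å in eight of ten of the card's reactions, 2.28 Å by the card's estimate, 2.42 Å in the calculation. As judged by how far its bonds have changed, the saddle point is early.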